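How high is the barrier for `C[C:1]1(C)[S:2][CH:9]=[CH:7][CH:4]=[C:3]1Cl>>C[C:1](C)=[C:3](Cl)/[CH:4]=[CH:7]\[CH:9]=[S:2]`, and what does its transition state look like?

The forecaster judged the ring bond between S2 and C1 to be weak. Let me place that bond in the whole change before we go on. The step drawn here, read from left to right, is a six-electron ring opening of a 2H-thiopyran, in which the bond from sulfur to the saturated ring carbon breaks, to an open-chain thiocarbonyl compound with a cis middle double bond.

Read the left-hand structure with me, atom by atom. The ring has six atoms: S2, C1, C3, C4, C7 and C9. C1 is the saturated carbon and carries two methyl groups, C3 carries the chlorine, and the drawn double bonds are C3-C4 and C7-C9. Now look at the right-hand structure, where the ring is gone. S2-C1 breaks. C1-C3, C4-C7 and S2-C9 each rise to a double bond, and C3-C4 and C7-C9 each drop to a single bond. So the sulfur ends up in a thiocarbonyl group at C9, and the two methyl groups stand on one end of the new double bond between C1 and C3.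

With those features in view, we can weigh things as the forecaster did. The two methyl groups should make the new double bond tetrasubstituted, and that should favour the open form and lower the barrier. The forecaster reasoned that the thiocarbonyl group would bring a weak, poorly stabilized pi bond. The open isomer should therefore lie uphill of the ring. Opening the ring should also cost some stabilization. A figure for the barrier should come from weighing the weak ring bond against those two costs.

The same reasoning should settle the look of the transition state. A step that climbs to its product should have a late transition state, with S2-C1 already stretched beyond a normal single bond. The forecaster reasoned that long, soft carbon-sulfur bonds would make that separation larger than in an oxygen analogue.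

Let us turn to the calculation, taking the shape of the path to begin with. The path has a single stage. Energies need their setting stated. The setting, unless another is named: free energy (low modes after Grimme, 1 M), B3LYP-D3(BJ)/def2-TZVP//B3LYP-D3(BJ)/def2-SVP, the gas phase, with a barrier measured from the minimum at the reactant end of the path.

Take the two ends of the path next, the ring and the open chain. Between them the calculation places a reaction energy of 16.3 kcal/mol in free energy (low modes after Grimme, 1 M) between the minima at the two ends of the path at B3LYP-D3(BJ)/def2-TZVP//B3LYP-D3(BJ)/def2-SVP in the gas phase. Then comes the height of the pass itself, with a barrier of 22.7 kcal/mol in free energy (low modes after Grimme, 1 M) above the minimum at the reactant end of the path at B3LYP-D3(BJ)/def2-TZVP//B3LYP-D3(BJ)/def2-SVP in the gas phase. The blind forecast of 28.0 kcal/mol for the barrier in free energy (low modes after Grimme, 1 M) above the minimum at the reactant end of the path at B3LYP-D3(BJ)/def2-TZVP//B3LYP-D3(BJ)/def2-SVP in the gas phase turned out 5.3 kcal/mol too high.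

Now we can look at the bond that breaks. The ring starts with an S2-C1 distance of 1.87 Å at the reactant end of the path, and the saddle point has an S2-C1 distance of 2.66 Å at the transition state. The forecast of 2.38 Å for S2-C1 turned out 0.28 Å too short.

Distances tell only part of the story, so let us bring in electrons as well, and for that two terms need defining. By bond order is meant the Wiberg bond order in the IAO basis, by charge the IAO charge, at B3LYP-D3(BJ)/def2-SVP. Begin with the two atoms of the breaking bond. At S2 the path runs from a charge of 0.17 e on S2 at the reactant end of the path to a charge of -0.05 e on S2 at the transition state. At C1 it runs from a charge of -0.01 e on C1 at the reactant end of the path to a charge of 0.11 e on C1 at the transition state.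

Then go round the ring, bond by bond. The saddle point has S2-C1 with a bond order of 0.27. Next come S2-C9 with a bond order of 1.57, C1-C3 with a bond order of 1.44 and C4-C7 with a bond order of 1.46. Then come C3-C4 with a bond order of 1.33 and C7-C9 with a bond order of 1.35. For the breaking bond the progress can be put as a share: S2-C1 stands at 73% of its change in bond order.

Where on the path, then, does the saddle point stand? The blind forecast that the transition state would be late holds: the saddle point is late. For steps of this kind the more reliable ωB97M-V/def2-TZVP puts the barrier about 8 kcal/mol higher than B3LYP-D3(BJ)/def2-TZVP does. For steps of this kind ωB97M-V/def2-TZVP puts the reaction energy about 6 kcal/mol higher than B3LYP-D3(BJ)/def2-TZVP does, which would make it about +22 kcal/mol in free energy for this step.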